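We start with what the forecaster could see, which is a drawing and a list of the bonds that change, and with what it could not see, which is any number from the calculation. So we put the drawing on the board: `CC[S@:5]([CH2:7][CH3:9])=[N:4]S(=O)(=O)c1ccccc1>>[CH2:9]=[CH2:7].CC[S:5][NH:4]S(=O)(=O)c1ccccc1`. Let us read it slowly. S5 bears two ethyl groups and a double bond to N4, and N4 bears a phenylsulfonyl group. One ethyl group reacts: C7 is its carbon on S5, C9 is the carbon beyond it, and H9 is a hydrogen on C9. One bond forms, H9-N4, and two break, H9-C9 and C7-S5. The other ethyl group stays on S5.

The step drawn here, read from left to right, is a syn elimination of a sulfilimine over five centres, the nitrogen taking the beta hydrogen, giving an alkene and a sulfenamide.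

Now we follow the forecaster's thinking. The forecaster reasoned that a polarized sulfur-nitrogen linkage would give N4 a lone pair and a partial negative charge to reach for H9. It thought that the sulfonyl group would dampen the basicity of N4 and make the leaving group a good one. To the forecaster C9 was a plain primary methyl carbon with a hydrogen that nothing acidified, and it expected the barrier of an unactivated case. H9 should stand roughly midway between C9 and N4. The forecaster pictured the carbon-sulfur bond as already stretched, which would put the transition state near the middle of the path.

Now we open the calculation. The saddle point on this path has a single imaginary frequency of 890i cm-1. Let us take the hydrogen's old partner. The structure starts with H9-C9 measuring 1.10 Å at the reactant end of the path, and the saddle point has H9-C9 measuring 1.30 Å at the transition state. The forecast of 1.35 Å for H9-C9 proved 0.05 Å too long, which counts as a hit. Now its new partner. Where H9 comes to rest we find H9-N4 measuring 1.02 Å at the product end of the path, and the saddle point has H9-N4 measuring 1.41 Å at the transition state. The forecast of 1.35 Å for H9-N4 proved 0.06 Å too short, which counts as a hit. Then we look across the board to the sulfur side, which starts with C7-S5 measuring 1.83 Å at the reactant end of the path and reaches C7-S5 measuring 2.41 Å at the transition state.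

What moves at the saddle point? Of the stretching of the three forming and breaking bonds in the imaginary mode, H9-N4 makes up 54%. Of the stretching of the three forming and breaking bonds in the imaginary mode, H9-C9 makes up 45%. Of the stretching of the three forming and breaking bonds in the imaginary mode, C7-S5 makes up 1%.

Lengths alone give us no common scale for three different bonds, so we need another yardstick. Here charges are IAO charges and bond orders are Wiberg bond orders in the IAO basis, at B3LYP-D3(BJ)/def2-SVP. The optimised saddle point has an H9-C9 bond order of 0.52 at the transition state and an H9-N4 bond order of 0.37. The bond order of C7-S5 at the transition state, 0.43, is smaller than that of H9-C9, 0.52. Between the two carbons that leave as the alkene we find a C9-C7 bond order of 1.38 at the transition state.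

Let us write the charges in two columns, atom by atom. For sulfur we note 0.86 e on S5 at the reactant end of the path against 0.49 e on S5 at the transition state. For nitrogen the pair is -0.99 e on N4 at the reactant end of the path and -0.82 e on N4 at the transition state. For the hydrogen in transit the pair is 0.15 e on H9 at the reactant end of the path and 0.20 e on H9 at the transition state.

How far along is each bond? Bond by bond, H9-N4 stands at 42% of its change in bond order, H9-C9 stands at 46% of its change in bond order, and C7-S5 stands at 53% of its change in bond order. Over the whole set, the three forming and breaking bonds have made 47% of their change in bond order on average. The structure has a synchronicity of 0.93 at the transition state. H9-C9 and H9-N4 are about equally far along at the transition state. Along the path H9-C9 and H9-N4 change together. Tracing the full path on the board, along the path the bonds change in one stage. Concerning the place of this structure on the path, the blind forecast that the transition state would be central holds: the saddle point is central.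

That leaves the question of height, and now we talk about energies. From here on, unless the sentence names something else, read every energy as electronic energy at ωB97M-V/def2-TZVP on geometries from B3LYP-D3(BJ)/def2-SVP in the gas phase and every barrier as measured from the minimum at the reactant end of the path. For the whole step the calculation gives a reaction energy that comes to 2.7 kcal/mol in electronic energy between the minima at the two ends of the path at ωB97M-V/def2-TZVP//B3LYP-D3(BJ)/def2-SVP in the gas phase. For the climb to the saddle point we have a barrier that comes to 34.8 kcal/mol in electronic energy above the minimum at the reactant end of the path at ωB97M-V/def2-TZVP//B3LYP-D3(BJ)/def2-SVP in the gas phase. The blind forecast of 27.0 kcal/mol for the barrier in electronic energy above the minimum at the reactant end of the path at ωB97M-V/def2-TZVP//B3LYP-D3(BJ)/def2-SVP in the gas phase proved 7.8 kcal/mol too low.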